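In the imidate `CC(C)/[N:9]=[C:1](\C)[O:4][c:5]1ccccc1`, a phenyl group sits on O4 through its ring carbon C5, a methyl group sits on C1, and an isopropyl group sits on N9. The other side of the arrow is the amide `CC(C)[N:9]([C:1](C)=[O:4])[c:5]1ccccc1`, an isomer of the imidate. The step drawn here, read from left to right, is a Chapman rearrangement. On the reactant side, the atoms C5, O4, C1 and N9 form an open chain, with O4 linking the ring to C1 and a double bond joining C1 to N9. C5 and N9 stand at the two ends of this chain, with no bond between them. On the product side, N9 is a nitrogen with three carbon groups: the isopropyl group, the phenyl ring through C5, and an acetyl group through C1. The acetyl carbon C1 bears the methyl group and is doubly bonded to O4, which now has no other partner. C5-N9 is the new bond, and it joins the ring directly to the nitrogen. C5-O4 is gone: C5 passes from O4 to N9. Within the chain, O4-C1 rises to a double bond, and C1-N9 drops to a single bond. Both levels are run on one set of geometries, from B3LYP-D3(BJ)/def2-SVP; all energies are electronic energies in the gas phase; reaction energies are differences between the reactant and the product, each at its lowest located minimum. This step's reaction energy is -18.4 kcal/mol at M06-2X/def2-TZVP and -19.3 kcal/mol at ωB97M-V/def2-TZVP; the shift is -0.9 kcal/mol. For this class (151 counted steps), the shift has a median of -1.2 kcal/mol, eight of ten from -1.7 kcal/mol to -0.7 kcal/mol; this step, one of those counted, lies inside that span. Given a further step of the class, the estimate of the reaction energy at ωB97M-V/def2-TZVP is the value at M06-2X/def2-TZVP less 1.2 kcal/mol, usually to within 0.5 kcal/mol, that span's farthest reach from its median; such a margin covers the move from one level to the other and says nothing of the error left at the second. This step by the rule: -18.4 kcal/mol less 1.2 kcal/mol comes to -19.6 kcal/mol; the calculation at ωB97M-V/def2-TZVP has -19.3 kcal/mol; the two values lie 0.3 kcal/mol apart, inside the margin.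

How often such an estimate holds was counted on some computed cases of the class; for further cases it may hold less often.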